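The bonds change in a ring of six reacting atoms, four from `CC[c:3]1o[cH:2][cH:4][cH:6]1` and two from `CC(=O)OC[CH:5]=[O:8]`. The four are C2, C4, C6 and C3 of the furan ring, with the ethyl group on C3 and a hydrogen on C2. The two are the aldehyde carbon C5, which carries the acetoxymethyl group, and its oxygen O8.

C2 and C3 each have to take one end of the carbonyl group, and this can go two ways. One way is drawn as `CC[c:3]1o[cH:2][cH:4][cH:6]1.CC(=O)OC[CH:5]=[O:8]>>CC[C@:3]12O[C@H:2]([CH:4]=[CH:6]1)[C@H:5](COC(C)=O)[O:8]2`: C2-C5 forms and C3-O8 forms. The other is drawn as `CC[c:3]1o[cH:2][cH:4][cH:6]1.CC(=O)OC[CH:5]=[O:8]>>CC[C@:3]12O[C@H:2]([CH:4]=[CH:6]1)[O:8][C@@H:5]2COC(C)=O`: C3-C5 forms and C2-O8 forms. Paths that make the bonds of the former drawing go by the name meta, those of the latter by the name ortho. On the meta paths C3 ends up carrying two oxygens; on the ortho paths C2 does.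

Each set of bonds comes in two forms, endo and exo, with the same atoms joined and a different configuration at C5. The exo products are drawn `CC[C@@]12C=C[C@@H](O1)[C@@H](COC(C)=O)O2` and `CC[C@]12C=C[C@H](O[C@H]1COC(C)=O)O2`. That makes four paths from one pair of molecules.

In every product the furan oxygen still links C2 and C3, now across a new ring of six atoms that also holds O8. On all four paths C4-C6 rises to a double bond, C2-C4 drops to a single bond, C3-C6 drops to a single bond and C5-O8 drops to a single bond. What, then, tells the four paths apart, which barrier does each have, and what goes with that barrier?

Two terms come in here: by bond order is meant the Wiberg bond order in the IAO basis, by charge the IAO charge, at B3LYP-D3(BJ)/def2-SVP. How far have the two new bonds come at each saddle point? On the meta side, the two forming bonds have made 50% of their change in bond order on average at the transition state of the endo meta path, and the two forming bonds have made 50% of their change in bond order on average at the transition state of the exo meta path. On the ortho side, the two forming bonds have made 52% of their change in bond order on average at the transition state of the endo ortho path, and the two forming bonds have made 51% of their change in bond order on average at the transition state of the exo ortho path. In the calculation, the transition state is central in all four paths.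

How high is each barrier? For the energies from here on, unless something else is named, an energy here is an electronic energy at ωB97M-V/def2-TZVP on geometries from B3LYP-D3(BJ)/def2-SVP in the gas phase and a barrier is counted from the separated molecules. In rising order of the barrier in electronic energy above the separated molecules at ωB97M-V/def2-TZVP//B3LYP-D3(BJ)/def2-SVP in the gas phase: the endo meta path, 19.0 kcal/mol, and the exo meta path, 19.9 kcal/mol, about the same; the endo ortho path, 22.2 kcal/mol; the exo ortho path, 24.1 kcal/mol. Both meta paths join the same atoms and differ in the name endo or exo. The barrier in electronic energy above the separated molecules at ωB97M-V/def2-TZVP//B3LYP-D3(BJ)/def2-SVP in the gas phase of the exo meta path and that of the endo meta path lie 0.9 kcal/mol apart, which counts as about the same. The endo meta path and the exo meta path lie too close to name a winner. The two endo paths, by contrast, differ in the bonds they make, and the barrier in electronic energy above the separated molecules at ωB97M-V/def2-TZVP//B3LYP-D3(BJ)/def2-SVP in the gas phase of the endo meta path lies 3.2 kcal/mol below that of the endo ortho path. The series as a whole spans a range of 5.1 kcal/mol between the lowest and the highest value of the barrier in electronic energy above the separated molecules at ωB97M-V/def2-TZVP//B3LYP-D3(BJ)/def2-SVP in the gas phase in the series.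

How evenly are the two new bonds made at each transition state? In rising order of the synchronicity at the transition state: the endo meta path, 0.72, and the exo meta path, 0.74, about the same; the endo ortho path, 0.81, and the exo ortho path, 0.81, about the same.

On the meta paths, which of the two new bonds has come further? At the transition state of the endo meta path, C2-C5 is further along than C3-O8, and C2-C5 is further along than C3-O8 at the transition state of the exo meta path.

O8 closes onto C3 on the meta paths and onto C2 on the ortho paths. Which charge does it carry at the saddle point? The optimised structures of the meta paths have a charge of -0.52 e on O8 at the transition state of the endo meta path and a charge of -0.51 e on O8 at the transition state of the exo meta path. Those of the ortho paths have a charge of -0.48 e on O8 at the transition state of the endo ortho path and a charge of -0.49 e on O8 at the transition state of the exo ortho path. Does the charge on O8 go along with the barrier here?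

Among the four paths, in every pair that differs in both, the lower barrier in electronic energy above the separated molecules at ωB97M-V/def2-TZVP//B3LYP-D3(BJ)/def2-SVP in the gas phase goes with the more negative charge on O8 at the transition state; in two further pairs the barrier differs though that charge does not.

Now the reaction energies. In rising order of the reaction energy in electronic energy between the separate, relaxed molecules of the two sides at ωB97M-V/def2-TZVP//B3LYP-D3(BJ)/def2-SVP in the gas phase: the endo meta path, -3.2 kcal/mol, and the exo meta path, -2.3 kcal/mol, about the same; the exo ortho path, -0.8 kcal/mol, and the endo ortho path, -0.5 kcal/mol, about the same. Does the reaction energy go along with the barrier here?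

Among the four paths, in every pair that differs in both, the lower barrier in electronic energy above the separated molecules at ωB97M-V/def2-TZVP//B3LYP-D3(BJ)/def2-SVP in the gas phase goes with the lower reaction energy between the separate, relaxed molecules of the two sides; in one further pair the barrier differs though the reaction energy does not.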